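The bonds to watch in `FC(F)(F)[C:4]1=[C:7](Cl)[CH2:6][C:3](=[O:2])[CH2:8]1>>[O+:2]#[C-:3].FC(F)(F)[C:4]([C:7](Cl)=[CH2:6])=[CH2:8]` are C6-C3 and C8-C3, the two that have to break. No pair of atoms that starts unbonded ends up bonded. The step drawn here, read from left to right, is a cheletropic loss of carbon monoxide from a cyclic ketone to a diene.

The reactant is a five-membered carbon ring that runs C3, C6, C7, C4, C8 and back to C3. C3 is the ketone carbon, double-bonded to O2 and flanked by two methylene carbons, C6 and C8. The ring's one carbon-carbon double bond is C4-C7, and neither of its atoms is attached directly to C3. C4 carries the trifluoromethyl group and C7 carries the chlorine. The two methylene carbons therefore have different neighbours: C6 is attached to the chlorine-bearing carbon, and C8 to the carbon with the trifluoromethyl group. The chlorine and the trifluoromethyl group each stay on their own carbon, and C6 and C8 each keep their two hydrogens.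

Once C6-C3 and C8-C3 are broken, C3 and O2 leave as one unit, carbon monoxide. It is drawn with a triple bond between C3 and O2, a formal negative charge on C3 and a formal positive charge on O2. The ring is gone, and the four remaining carbons form the open chain C6, C7, C4, C8. C6-C7 rises to a double bond, C4-C8 rises to a double bond, and C7-C4 drops to a single bond, leaving C6 and C8 as the methylene ends of the diene.

Both barriers are electronic energies in the gas phase, counted from the reactant at its lowest located minimum, on geometries from B3LYP-D3(BJ)/def2-SVP. The barrier of this step: 54.8 kcal/mol at B3LYP-D3(BJ)/def2-SVP; 51.4 kcal/mol at B3LYP-D3(BJ)/def2-TZVP; the move, -3.4 kcal/mol. In its class, 378 steps computed alike, the same change comes to -3.5 kcal/mol in the median and to between -4.0 kcal/mol and -2.7 kcal/mol in eight of ten: this step lies inside that span. For a next step of this class computed alike: add the class's median to the barrier at B3LYP-D3(BJ)/def2-SVP and allow for 0.8 kcal/mol: so near the sum came to the barrier at B3LYP-D3(BJ)/def2-TZVP in eight of ten or more of these steps. On this step itself 54.8 kcal/mol with the median added gives 51.3 kcal/mol, 0.1 kcal/mol from the 51.4 kcal/mol at B3LYP-D3(BJ)/def2-TZVP: within that allowance.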